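`c1cc(C[C:1](=[O:2])[CH2:4][SiH3:8])ccn1>>c1cc(C[C:1]([O:2][SiH3:8])=[CH2:4])ccn1`

`CCOC(=O)C[C:1](=[O:2])[CH2:4][SiH3:8]>>CCOC(=O)C[C:1]([O:2][SiH3:8])=[CH2:4]`

As drawn, from left to right, either reaction is a 1,3-shift of a silyl group from carbon to oxygen.

The single change between the two structures is one group: a pyridine ring in the 4-pyridyl member, an ethoxycarbonyl group in the ethoxycarbonyl member. The pyridine ring is joined through the carbon opposite its nitrogen, and the ethoxycarbonyl group through its carbonyl carbon. In each member the group stands on an unlabelled methylene carbon, and that methylene carbon is bonded to C1. The group thus sits further off from the reacting atoms: it is on none of C1, O2, C4 or Si8, with the methylene carbon between it and C1. The rest of the two molecules is identical. Each reactant is a ketone with C1 as the ketone carbon, double-bonded to O2. C1 also bears C4, a methylene carbon that carries the silyl group through Si8. In both reactions the Si8-O2 bond forms and the Si8-C4 bond breaks. In the same step, C4-C1 rises to a double bond and C1-O2 drops to a single bond. Each product is a silyl enol ether: C4 is a terminal methylene carbon, and O2 bridges C1 and Si8.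

One set of geometries, from B3LYP-D3(BJ)/def2-SVP, serves both levels; which barrier is the lower is said only for gaps over 1.0 kcal/mol; the barriers are given in electronic energy, in the gas phase; for either member a barrier is the height above the reactant at its lowest located minimum.

At B3LYP/def2-SVP the barrier is 30.7 kcal/mol for the 4-pyridyl member and 32.8 kcal/mol for the ethoxycarbonyl member: the two lie 2.1 kcal/mol apart, and the 4-pyridyl member has the lower barrier.

At B3LYP-D3(BJ)/def2-SVP, the 4-pyridyl member has a barrier of 33.2 kcal/mol and the ethoxycarbonyl member one of 33.0 kcal/mol: 0.2 kcal/mol apart, and so too close to call.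

The change from B3LYP/def2-SVP to B3LYP-D3(BJ)/def2-SVP moves the 4-pyridyl member's barrier by +2.5 kcal/mol and the ethoxycarbonyl member's by +0.2 kcal/mol; taken as the ethoxycarbonyl member's barrier less the 4-pyridyl member's, the gap is +2.1 kcal/mol at B3LYP/def2-SVP and -0.2 kcal/mol at B3LYP-D3(BJ)/def2-SVP, a move of 2.3 kcal/mol.

Taking the counted pairs of the class together, 196 pairs of 185 reactions, a gap moves by 0.5 kcal/mol in the median where a barrier moves by 0.7 kcal/mol (sizes alone), and by 1.2 kcal/mol or less in eight pairs of ten; counted over the 139 pairs whose gap is called at B3LYP/def2-SVP: the same order at B3LYP-D3(BJ)/def2-SVP in 109, the other order in 2, too close to call in 28; this pair is one of those counted.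

Should a further pair of this class come up, carry the gap over from B3LYP/def2-SVP to B3LYP-D3(BJ)/def2-SVP unchanged and allow 1.2 kcal/mol, which covers eight cases of ten; against a gap's 0.5 kcal/mol, a barrier's own median move is 0.7 kcal/mol: more, but not twice as much; these numbers are on the change of level alone, not on how true either level is.

For this pair the gap's move is 2.3 kcal/mol: beyond the 1.2 kcal/mol that covers eight cases of ten; the 4-pyridyl member has the lower barrier at B3LYP/def2-SVP; at B3LYP-D3(BJ)/def2-SVP the two are too close to call.

How often such an estimate holds was counted on some computed cases of the class; for further cases it may hold less often.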